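Question: for the step `c1coc(/[CH:1]=[CH:7]/[CH2:8][SiH3:6])n1>>c1coc([C@H:1]([SiH3:6])[CH:7]=[CH2:8])n1`, follow the path from the reactant end to the product end, name the bonds that change, give their sequence, and place the transition state with its barrier.

Answer: the structures come first. In the reactant the oxazole ring sits on C1 through the ring carbon that lies between the ring oxygen and the ring nitrogen. C1 also bears one hydrogen and is doubly bonded to C7. C7 bears one hydrogen and is singly bonded to C8, a methylene carbon. C8 carries the silyl group, whose silicon is Si6 and holds three hydrogens. On the product side Si6 sits on C1, next to the oxazole ring and one hydrogen, and C7 and C8 make up a vinyl group, with C8 as its methylene end. C1 is a stereocentre in the product as drawn.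

As drawn, from left to right, this step is a 1,3-silyl shift of an allylsilane.

Comparing the two sides, Si6-C8 breaks and Si6-C1 forms. C7-C1 drops to a single bond and C8-C7 rises to a double bond. The atoms C1, C7 and C8 stay joined in one chain, and the oxazole ring is drawn alike on both sides.

Unless something else is named, barriers are counted from the minimum at the reactant end of the path and given in electronic energy, in the gas phase, at B3LYP-D3(BJ)/def2-SVP. Bond orders are Wiberg bond orders in the IAO basis. The path has a single stage.

The atom to watch is Si6, with its bonds to C8 and C1. Where does Si6 stand between C8 and C1 on the climb? 49% into the stretch of the path in which the bonds change, the electronic energy at B3LYP-D3(BJ)/def2-SVP in the gas phase stands at 46.1 kcal/mol above the minimum at the reactant end of the path; Si6-C1 is 2.40 Å long (bond order 0.18), Si6-C8 is 2.38 Å long (0.26).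

Where does the transition state lie? 54% of the stretch of the path in which the bonds change lies before the transition state. At the transition state the two forming and breaking bonds stand, on average, at 52% of their change in bond order; under 40% counts as early and over 60% as late, so it is central; the per cent of the stretch measures something else, the place on the way.

How high is the transition state? The calculation gives a 46.4 kcal/mol barrier at B3LYP-D3(BJ)/def2-SVP in the gas phase, in electronic energy, above the minimum at the reactant end of the path, alongside a 45.3 kcal/mol barrier at ωB97M-V/def2-TZVP//B3LYP-D3(BJ)/def2-SVP in the gas phase, in electronic energy, above the minimum at the reactant end of the path.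

Do Si6-C8 and Si6-C1 change together or one after the other? Along the path Si6-C8 changes before Si6-C1. Si6-C8 is half changed at 36% of the stretch of the path in which the bonds change, and Si6-C1 is half changed at 68% of that stretch.

Back to Si6, now on the product side of the transition state, with C8 and C1 in view. 74% into the stretch of the path in which the bonds change, the electronic energy at B3LYP-D3(BJ)/def2-SVP in the gas phase stands at 39.5 kcal/mol above the minimum at the reactant end of the path; Si6-C1 is 2.15 Å long (bond order 0.54), Si6-C8 is 2.60 Å long (0.07).

The point at 74% of that stretch is not the path's end: its energy stands 32.8 kcal/mol above the minimum at the product end of the path. The step comes with a 6.7 kcal/mol reaction energy at B3LYP-D3(BJ)/def2-SVP in the gas phase, in electronic energy, between the minima at the two ends of the path.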